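Notes to self, reading the reactant `Oc1ccc([C:9]([O:7][CH2:5][CH:8]=[CH2:4])=[CH2:3])cc1` as drawn. C9 carries three things: the aryl ring, O7, and a double bond to C3. The aryl ring is a six-membered benzene ring with a hydroxyl group on the carbon opposite the one that bears the chain. C3 is a bare methylene end, bonded to C9 and to its two hydrogens. O7 links C9 to C5, a methylene carbon. C5 is bonded to C8, which carries one hydrogen and a double bond to C4, a second methylene end. Read along the chain, the reacting atoms run C3, C9, O7, C5, C8, C4. The aryl ring on C9 is the one group on this chain; C3, C5, C8 and C4 carry hydrogens alone.

What happens at these atoms: C3-C4 forms, joining the two methylene ends, and O7-C5 breaks in the same step. C9-O7 rises to a double bond and C5-C8 rises to a double bond, while C3-C9 drops to a single bond and C8-C4 drops to a single bond. At the saddle point the reacting atoms form a boat-shaped ring of six atoms.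

The product is `[CH2:5]=[CH:8][CH2:4][CH2:3][C:9](=[O:7])c1ccc(O)cc1`, an aryl ketone. C9 is the ketone carbon now, with O7 as its carbonyl oxygen. C3 is a methylene carbon next to C9 and is bonded to C4, also a methylene carbon now. C4 is bonded to C8, and C8 carries a double bond to C5, which is the methylene end of the new chain. The aryl ring and its hydroxyl group stand in the product exactly where they stood in the reactant, on C9 and on the opposite ring carbon.

45 reactions that we have computed ourselves make up a card of this reaction's class: each, as drawn, a Claisen-type [3,3]-sigmatropic rearrangement of an allyl vinyl or allyl aryl ether, sulfide or amine, each with a path that joins its two ends; all of them are computed here along the path that passes through a boat-shaped saddle point, and start from an allyl vinyl ether with at most one group, at position 2. A barrier counts from the minimum at the reactant end of the path; all energies are electronic, at ωB97M-V/def2-TZVP//B3LYP-D3(BJ)/def2-SVP in the gas phase. The card's median barrier is 33.2 kcal/mol, and eight of ten of its barriers lie between 26.7 kcal/mol and 35.8 kcal/mol. Tried on its own members, each left out in turn, the median of the others misses the calculated barrier by 2.0 kcal/mol on the mean; 62% of these estimates lie within two kcal/mol. The card's estimate for this reaction, made without it, comes to 33.2 kcal/mol. Computed for this reaction itself, the barrier is 32.7 kcal/mol. This barrier lies inside the span in which eight of ten of the card's barriers lie. The estimate came out 0.5 kcal/mol too high, a miss smaller than the card's mean error of 2.0 kcal/mol. At the saddle point, for C3-C4 the card's middle eight tenths run from 2.39 Å to 2.53 Å, the card's estimate is 2.40 Å, the calculated length 2.40 Å; for O7-C5 the card's middle eight tenths run from 1.92 Å to 1.97 Å, the card's estimate is 1.94 Å, the calculated length 1.92 Å. By how far its bonds have changed, this is a central transition state.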